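`C[C:4](=O)[O:6][N-:8][C:5](=[O:9])[C:1](C)(C)c1cccc(F)c1`

I start with the bonds. C1-N8 has to form, and C1-C5 and N8-O6 have to break, on this drawing: `C[C:4](=O)[O:6][N-:8][C:5](=[O:9])[C:1](C)(C)c1cccc(F)c1>>C[C:4](=O)[O-:6].C[C:1](C)(c1cccc(F)c1)[N:8]=[C:5]=[O:9]`. The step drawn here, read from left to right, is a Lossen rearrangement of an O-acyl hydroxamate anion to an isocyanate and a carboxylate ion.

I read the left side atom by atom. N8 carries the negative charge. N8 has two neighbours, O6 and C5. O6 belongs to the acyl end: it is bonded to C4, and C4 carries a methyl group and a carbonyl oxygen. C5 is a carbonyl carbon, double-bonded to O9, and its other neighbour is C1. C1 is a quaternary carbon. Its four neighbours are C5, two methyl groups and the phenyl ring with its fluorine.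

Now the right side. There are two species. One is the carboxylate `C[C:4](=O)[O-:6]`, with O6 as its charged oxygen. C4 stays with O6. The other is the isocyanate `C[C:1](C)([N:8]=[C:5]=[O:9])c1cccc(F)c1`, in which N8 stands between C1 and C5, and C5 stands between N8 and O9. So C1 swaps partner: it is bonded to C5 on the left and to N8 on the right. C5-N8 rises to a double bond. N8 appears in two of the three bonds I began with, and so does C1. The two methyl groups and the ring stay on C1 throughout. That is all the drawing tells me.

Now I need numbers, so I fix my terms. By bond order is meant the Wiberg bond order in the IAO basis, by charge the IAO charge. Energies are given in electronic energy at B3LYP-D3(BJ)/ma-def2-SVP (with p functions on hydrogen) in a conductor-like polarizable continuum model of water and a barrier is counted from the minimum at the reactant end of the path, unless something else is named; the geometries were optimised in that medium too.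

I fix on N8 with its bonds to O6 and C1, and on C1-C5 beside them. In the calculation, at 25% of the stretch of the path in which the bonds change, the electronic energy at B3LYP-D3(BJ)/ma-def2-SVP (with p functions on hydrogen) in a conductor-like polarizable continuum model of water is 21.9 kcal/mol above the minimum at the reactant end of the path, with C1-N8 at 2.29 Å (bond order 0.11), C1-C5 at 1.73 Å (0.67), N8-O6 at 1.94 Å (0.51).

Where does the transition state lie? 36% of the stretch of the path in which the bonds change lies before the transition state.

The climb comes out as a barrier that comes to 24.9 kcal/mol in electronic energy above the minimum at the reactant end of the path at B3LYP-D3(BJ)/ma-def2-SVP (with p functions on hydrogen) in a conductor-like polarizable continuum model of water. Beside it stands a barrier that comes to 30.9 kcal/mol in electronic energy above the minimum at the reactant end of the path at ωB97M-V/def2-TZVP//B3LYP-D3(BJ)/ma-def2-SVP (with p functions on hydrogen) in a conductor-like polarizable continuum model of water.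

How far have the three bonds moved at that saddle point? At the transition state the three forming and breaking bonds stand, on average, at 46% of their change in bond order; under 40% counts as early and over 60% as late, so it is central; the per cent of the stretch measures something else, the place on the way.

Do they change together or one after the other? Along the path C1-N8 lags behind N8-O6, and along the path C1-N8 lags behind C1-C5. Along the path the bonds change in one stage.

Now I go back to C1 and N8, the pair joined on the right of the drawing. On the computed path, at 76% of the stretch of the path in which the bonds change, the electronic energy at B3LYP-D3(BJ)/ma-def2-SVP (with p functions on hydrogen) in a conductor-like polarizable continuum model of water is 0.9 kcal/mol below the minimum at the reactant end of the path, with C1-N8 at 1.82 Å (bond order 0.62), C1-C5 at 2.17 Å (0.11), N8-O6 at 2.58 Å (0.01). The point at 76% of that stretch is not the path's end: its energy stands 36.0 kcal/mol above the minimum at the product end of the path. The step comes to a reaction energy of -36.9 kcal/mol in electronic energy between the minima at the two ends of the path at B3LYP-D3(BJ)/ma-def2-SVP (with p functions on hydrogen) in a conductor-like polarizable continuum model of water.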